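Start with the drawing: `N1(CCCNCC1)c1c[n:2]cc(n1)-c1ccc2c(cn[nH]2)c1.c1c(F)ccc(c1)[CH2:6][Br:5]>>c1(N2CCNCCC2)nc(c[n+:2](c1)[CH2:6]c1ccc(cc1)F)-c1cc2cn[nH]c2cc1.[Br-:5]`. N2 is a ring nitrogen, and on each side of it sits a ring carbon bearing one hydrogen. Beyond those two carbons the heteroarene carries two groups: a fused pair of rings with an N-H, and a saturated seven-membered ring holding two nitrogens, joined through one of them. C6 is a methylene carbon, bonded to Br5 and to a benzene ring that has fluorine at the para position. Across the arrow, N2-C6 forms and C6-Br5 breaks. In the product N2 carries a formal positive charge, and bromide stands apart as an anion.

The step is a halide displacement at carbon by the ring nitrogen of a pyridine-type ring.

How high is the barrier to this step, and does one number do for it? What happens to that number when the kind of energy changes, and when the count begins from a different place?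

For everything below, gas-phase electronic energy is meant, counted from the separated molecules, unless said otherwise. The origin of the coordinates and energies is a neural network potential named OrbMol v2. In those terms the step has a barrier that comes to 21.9 kcal/mol above the separate molecules, in electronic energy. One starting conformer stands behind the barrier.

Now the move from bare electronic energy to free energy. The treatment of low modes after Grimme takes each vibration's entropy as lying between that of a harmonic oscillator and that of a free rotor, the softer vibrations sitting closer to the rotor, while zero-point energy and enthalpy stay harmonic. In free energy (1 atm, 298 K, Grimme's treatment of low modes), the barrier from the separate molecules is 14.5 kcal/mol above its value in electronic energy. The saddle point then carries a barrier that comes to 36.4 kcal/mol above the isolated molecules, in free energy.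

From where is the barrier counted? The two reactants offer two places to count from, and the second gives a barrier that comes to 29.4 kcal/mol above the complex of both partners, in electronic energy. Counting from the complex of both partners instead of the separate molecules puts 7.5 kcal/mol on the electronic barrier. The free-energy figure on that same count is a barrier that comes to 30.2 kcal/mol above the complex of the two partners, in free energy. The potential approximates ωB97M-V with def2-TZVPD.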